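`[Cl:4][C:6][Cl:7].[CH:5]#[CH:1]>>[Cl:4][C:6]1([Cl:7])[CH:5]=[CH:1]1`

`[Cl:4][C:6][Cl:7].C[C:1]#[CH:5]>>C[C:1]1=[CH:5][C:6]1([Cl:4])[Cl:7]`

Taken from left to right as drawn, each of the two reactions is an addition of a singlet carbene to an alkyne (a cyclopropene forms).

Same in both: the left-hand side pairs a carbene, C6 carrying Cl4 and Cl7, with an alkyne whose triple bond joins C5 and C1, and C5 bears a hydrogen atom. The right-hand side is a single molecule, a cyclopropene: a three-membered ring of C6, C5 and C1, with both chlorines on C6. Two bonds form, C6-C5 and C6-C1; none breaks. C5-C1 is triple on the left-hand side and double on the right-hand side. Now the one changed group. The hydrogen member has a hydrogen atom on C1, the methyl member a methyl group. Note for later: this group sits directly on C1, an atom whose bonds change, on both sides. On the left-hand side C1 is an alkyne carbon; on the right-hand side it is a ring carbon.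

The four reaction energies are computed at B3LYP-D3(BJ)/def2-SVP for the gas phase; reactants and products keep the structures optimised at B3LYP-D3(BJ)/def2-SVP, where their harmonic frequencies are computed as well; for both members the reaction energy is taken between the separate, relaxed molecules of the two sides, right-hand side less left-hand side; lower means more negative or less positive, and a lower member is named only where the two differ by more than 1.0 kcal/mol; in the free energies the temperature is 298.15 K and each molecule is an ideal gas at 1 atm; both reactions join two molecules into one; the entropy lost with the free motion of two molecules enters only the free energy, with a plus sign.

The hydrogen member has a reaction energy of -69.8 kcal/mol in electronic energy, the methyl member one of -71.4 kcal/mol; the difference comes to 1.6 kcal/mol, and the lower value belongs to the methyl member.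

In free energy the hydrogen member shows a reaction energy of -55.5 kcal/mol, the methyl member one of -56.8 kcal/mol; the difference comes to 1.3 kcal/mol, and the lower value belongs to the methyl member.

Subtracting the hydrogen member's reaction energy from the methyl member's gives the energy of a formal exchange: the methyl member's reaction forwards, the hydrogen member's backwards.

Between electronic energy and free energy the shifts in reaction energy are +14.3 kcal/mol for the hydrogen member, +14.6 kcal/mol for the methyl member; the difference between the two changes by 0.3 kcal/mol, from -1.6 kcal/mol to -1.3 kcal/mol.

For 249 counted pairs from 147 reactions of the class, signs aside, the median is 15.8 kcal/mol for a reaction energy's shift and 0.4 kcal/mol for a difference's change, and 0.8 kcal/mol bounds the change in eight pairs out of ten; a lower member is named in electronic energy in 101 pairs; in free energy that member stays lower in 63, gives way in none, and the call is too close in 38; this pair was itself counted for the class.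

If a pair is a new one of this class, the difference in electronic energy serves as the estimate in free energy, to within 0.8 kcal/mol eight times out of ten; in 63 of the 101 ranked pairs the lower member stays the same; a difference changes by 0.4 kcal/mol in the median, a reaction energy on its own shifts by 15.8 kcal/mol: at least twice as much; whether the harmonic treatment is right in itself, these counts do not say.

For this pair the rule is off by 0.3 kcal/mol, a miss within the 0.8 kcal/mol that covers eight pairs in ten; the ranking is the same both times: the methyl member lies lower in electronic energy and in free energy.

How often such an estimate holds was counted on some computed cases of the class; for further cases it may hold less often.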